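`COC(=O)O[C:4](=[CH2:6])[CH-:8][N+:7]#[C:5]C>>COC(=O)O[C:4]1=[CH:8][N:7]=[C:5](C)[CH2:6]1`

`C[Si](C)(C)[C:4](=[CH2:6])[CH-:8][N+:7]#[C:5]C>>C[Si](C)(C)[C:4]1=[CH:8][N:7]=[C:5](C)[CH2:6]1`

Taken from left to right as drawn, the one reaction is a 1,5-electrocyclisation of a C-vinyl nitrile ylide and so is the other.

The single change between the two structures is the group on C4: a methoxycarbonyloxy group, bound through oxygen, in the methoxycarbonyloxy member, and a trimethylsilyl group, bound through silicon, in the trimethylsilyl member. The left-hand side of each reaction is an open chain. Its methylene end, C6, is doubly bonded to C4; C4 is bonded to C8, which carries one hydrogen and the formal negative charge; C8 is bonded to N7, which carries the formal positive charge; and N7 is triply bonded to C5, which bears a methyl group. The right-hand side of each reaction is a neutral five-membered ring. In both reactions the right-hand side has one bond that the left-hand side lacks: the new bond C5-C6, which closes the ring. No connection between atoms is gone. C4-C6 drops to a single bond, C8-C4 rises to a double bond, and C5-N7, triple on the left-hand side, is double on the right-hand side. On each side the changed group sits directly on C4, an atom whose bonds change. In the ring, C4 stands between C6 and C8, and C6 is one end of the new bond.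

The structures of reactants and products were optimised once, at B3LYP-D3(BJ)/def2-SVP, and their harmonic frequencies come from that level too; the reaction energies compared come from the single level B3LYP-D3(BJ)/def2-SVP, for the gas phase; lower means more negative or less positive, and a lower member is named only where the two differ by more than 1.0 kcal/mol; either member's reaction energy is a difference between the reactant and the product, each at its lowest located minimum: right-hand side less left-hand side; each free energy is that of ideal gases at 1 atm and 298.15 K.

In electronic energy, -39.9 kcal/mol is computed as the reaction energy of the methoxycarbonyloxy member, -42.3 kcal/mol as that of the trimethylsilyl member; the trimethylsilyl member's reaction energy is the lower of the two, by 2.4 kcal/mol.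

In free energy the methoxycarbonyloxy member shows a reaction energy of -36.0 kcal/mol, the trimethylsilyl member one of -40.1 kcal/mol; the two differ by 4.1 kcal/mol, with the trimethylsilyl member the lower.

The difference, the trimethylsilyl member's reaction energy less the methoxycarbonyloxy member's, is what a formal exchange would cost or give: the trimethylsilyl member's reaction forwards together with the methoxycarbonyloxy member's backwards.

Between electronic energy and free energy the shifts in reaction energy are +3.9 kcal/mol for the methoxycarbonyloxy member, +2.2 kcal/mol for the trimethylsilyl member; the difference reads -2.4 kcal/mol in electronic energy and -4.1 kcal/mol in free energy and so changes by 1.7 kcal/mol.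

For this class the count runs over 112 pairs, which draw on 98 reactions: a reaction energy shifts by 3.9 kcal/mol in the median, a difference by 0.6 kcal/mol (sizes only); eight in ten differences change by 1.1 kcal/mol at most; a lower member can be named in electronic energy in 81 pairs: in free energy the same member is lower in 78, the other in none, and the call is too close in 3; that count includes this pair.

If a further pair from the class is to be judged, take the difference in free energy to be its value in electronic energy: within 1.1 kcal/mol of that value eight times out of ten; in 78 of the 81 ranked pairs the lower member stays the same; single reaction energies are shifted at least twice as much, 3.9 kcal/mol against 0.6 kcal/mol in the median; the 1.1 kcal/mol reflects how the differences scatter, not how accurate the harmonic treatment is.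

This pair: a change of 1.7 kcal/mol in the difference, outside the 1.1 kcal/mol that covers eight pairs in ten; and the trimethylsilyl member keeps the lower reaction energy from electronic energy to free energy.

How often such an estimate holds was counted on some computed cases of the class; for further cases it may hold less often.

With the geometries unchanged, a better level, ωB97M-V/def2-TZVP, gives electronic reaction energies of -47.9 kcal/mol for the methoxycarbonyloxy member and -52.1 kcal/mol for the trimethylsilyl member.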